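Two bonds have to be made in `O=c1o[c:1](C(F)(F)F)[cH:6][cH:2][cH:3]1.[CH:9]#[CH:8]>>O=C1O[C@@:1]2(C(F)(F)F)[CH:6]=[CH:2][C@@H:3]1[CH:9]=[CH:8]2`: C3-C9 and C1-C8. I start with the labels. C1 carries the trifluoromethyl group and the ring oxygen. C3 is bonded to the carbonyl carbon. C1 and C3 stand across the six-membered ring from each other. C9 and C8 are the two alkyne carbons, so the alkyne ends up as a two-carbon bridge between C1 and C3. As drawn, no bond breaks. The remaining work is a reshuffling of the bonds already there. C2-C6 rises to a double bond. C3-C2 drops to a single bond. C6-C1 drops to a single bond. C9-C8 goes from a triple bond to a double bond.

The step drawn here, read from left to right, is a Diels-Alder reaction of a 2-pyrone with an alkyne.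

That settles the drawing. Now the open questions. How high is the saddle point? What becomes of that number as I pass from one kind of energy to the next? Where does the step end?

I need an energy now. What follows is electronic energy at ωB97M-V/def2-TZVP on geometries from B3LYP-D3(BJ)/def2-SVP in the gas phase, with each barrier counted from the separated molecules, wherever nothing else is named. The climb to the saddle point comes out as a barrier of 21.7 kcal/mol above the separated molecules, in electronic energy at ωB97M-V/def2-TZVP//B3LYP-D3(BJ)/def2-SVP in the gas phase. I keep this one saddle point in view and change only the kind of energy.

Zero-point energy goes in next, and I write down a barrier of 22.6 kcal/mol above the separated molecules, in electronic energy with zero-point energy at ωB97M-V/def2-TZVP//B3LYP-D3(BJ)/def2-SVP in the gas phase. Going from electronic energy to electronic energy with zero-point energy at B3LYP-D3(BJ)/def2-SVP in the gas phase moves the barrier, counted from the separated molecules, by 0.9 kcal/mol: the two values count as about the same.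

On to enthalpy, where I note a barrier of 21.5 kcal/mol above the separated molecules, in enthalpy at ωB97M-V/def2-TZVP//B3LYP-D3(BJ)/def2-SVP in the gas phase. Going from electronic energy to enthalpy at B3LYP-D3(BJ)/def2-SVP in the gas phase moves the barrier, counted from the separated molecules, by 0.2 kcal/mol: the two values count as about the same.

Free energy is the next kind, and the calculation has a barrier of 33.3 kcal/mol above the separated molecules, in free energy (harmonic, 1 atm) at ωB97M-V/def2-TZVP//B3LYP-D3(BJ)/def2-SVP in the gas phase. Going from electronic energy to free energy (harmonic, 1 atm) at B3LYP-D3(BJ)/def2-SVP in the gas phase raises the barrier, counted from the separated molecules, by 11.6 kcal/mol.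

Then the treatment of low modes. Here I arrive at a barrier of 33.3 kcal/mol above the separated molecules, in free energy (low modes after Grimme, 1 atm) at ωB97M-V/def2-TZVP//B3LYP-D3(BJ)/def2-SVP in the gas phase.

One item remains, the standard state. The standard state of a free energy for dissolved molecules is the fixed concentration at which each species is counted. With that reference, the harmonic treatment stands at a barrier of 31.4 kcal/mol above the separated molecules, in free energy (harmonic, 1 M) at ωB97M-V/def2-TZVP//B3LYP-D3(BJ)/def2-SVP in the gas phase. Its partner with treated low modes is a barrier of 31.4 kcal/mol above the separated molecules, in free energy (low modes after Grimme, 1 M) at ωB97M-V/def2-TZVP//B3LYP-D3(BJ)/def2-SVP in the gas phase.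

Last question: where the step leads. The path ends with a -39.1 kcal/mol reaction energy between the minima at the two ends of the path, in electronic energy at ωB97M-V/def2-TZVP//B3LYP-D3(BJ)/def2-SVP in the gas phase. The geometry method shows a -35.2 kcal/mol reaction energy between the minima at the two ends of the path, in electronic energy at B3LYP-D3(BJ)/def2-SVP in the gas phase.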